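Read the reaction as drawn, `Br/[CH:4]=[CH:8]/[CH2:6][N:7]=[N+:3]=[N-:2]>>Br[C@@H:4]([N:2]=[N+:3]=[N-:7])[CH:8]=[CH2:6]`, for what sits at each end of its three-carbon chain: a bromine on C4 and an azide group on C6. C4 also carries one hydrogen and is joined by a double bond to C8, which carries one hydrogen as well. C8 is joined by a single bond to C6, a methylene carbon. The double bond is drawn with the bromine and C6 on opposite sides. The azide group is a chain of three nitrogens: N7 is attached to C6, N3 in the middle carries the formal positive charge, and N2 at the free end carries the formal negative charge.

As drawn, from left to right, this step is a [3,3]-sigmatropic shift of an allylic azide (Winstein rearrangement).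

The azide group parts from C6 at N7 and joins C4 through its other end, N2. The N2-C4 bond forms and the N7-C6 bond breaks in the same step. Along the carbon chain, C6-C8 rises to a double bond and C8-C4 drops to a single bond. N2-N3 and N3-N7 are drawn as double bonds on both sides of the arrow; N3 keeps its formal positive charge, and the formal negative charge now stands on N7, the free end of the chain. In the product, C4 bears four different groups, the bromine, a hydrogen, N2 and C8, and is drawn as a stereocentre, while C6 is a methylene end with no nitrogen on it.

Electronic energies in the gas phase, barriers from the reactant at its lowest located minimum; both levels on geometries from B3LYP-D3(BJ)/def2-SVP. At B3LYP-D3(BJ)/def2-SVP this step's barrier is 27.6 kcal/mol, at B3LYP-D3(BJ)/def2-TZVP 25.3 kcal/mol: a move by -2.3 kcal/mol. That move has a median of -2.3 kcal/mol in its class (54 steps computed alike) and runs from -2.6 kcal/mol to -1.6 kcal/mol in eight of ten: this step lies inside that span. A next step of this class computed alike: its barrier at B3LYP-D3(BJ)/def2-SVP plus the class's median, give or take 0.7 kcal/mol, is what to expect at B3LYP-D3(BJ)/def2-TZVP: it held in eight of ten or more of these steps. On this step itself 27.6 kcal/mol with the median added gives 25.3 kcal/mol, 0.0 kcal/mol from the 25.3 kcal/mol at B3LYP-D3(BJ)/def2-TZVP: within that allowance; with nothing added the two barriers lie 2.3 kcal/mol apart; this step is itself among the 54 steps counted.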